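`C[C:3]1=[C:1](c2c(F)c(F)c(F)c(F)c2F)[CH2:5][O:6][S@:9](=O)[CH2:8]1`

Six atoms make up the ring in which the bonds change: C3, C1, C5, O6, S9 and C8. The reaction as drawn is `C[C:3]1=[C:1](c2c(F)c(F)c(F)c(F)c2F)[CH2:5][O:6][S@:9](=O)[CH2:8]1>>C[C:3]([C:1](c1c(F)c(F)c(F)c(F)c1F)=[CH2:5])=[CH2:8].O=[S:9]=[O:6]`. The step drawn here, read from left to right, is a retro-hetero-Diels-Alder loss of sulfur dioxide from a sultine to a diene.

The ring of the sultine holds four carbons, one oxygen and one sulfur. C3 carries the methyl group and C1 carries the pentafluorophenyl group, and a double bond joins these two carbons. C5 and C8 are methylene carbons: C5 is bound to O6, and C8 is bound to S9. O6 and S9 are bonded to each other, and S9 bears a second oxygen outside the ring. Reading the two sides of the arrow, two bonds break, C8-S9 and C5-O6. The carbon chain C8, C3, C1, C5 stays connected and leaves as the diene `[CH2:8]=[C:3](C)[C:1](=[CH2:5])c1c(F)c(F)c(F)c(F)c1F`; S9 leaves with both of its oxygens as sulfur dioxide, `O=[S:9]=[O:6]`. In the drawing, C3-C1 drops to a single bond, C8-C3 rises to a double bond, C1-C5 rises to a double bond, and O6-S9 rises to a double bond. The methyl group and the pentafluorophenyl group stay on C3 and C1, the inner carbons of the diene, and C5 and C8 become its methylene ends.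

Two conventions apply from here on. What follows is electronic energy at B3LYP-D3(BJ)/def2-SVP in the gas phase wherever nothing else is named, with each barrier counted from the minimum at the reactant end of the path. For the bonds, by bond order is meant the Wiberg bond order in the IAO basis.

The atoms to watch along the path are C8 and S9, and C5 and O6. At 23% of the stretch of the path in which the bonds change the electronic energy at B3LYP-D3(BJ)/def2-SVP in the gas phase is 11.9 kcal/mol above the minimum at the reactant end of the path, with C8-S9 at 2.15 Å (bond order 0.60), C5-O6 at 1.66 Å (0.74).

Where does the transition state lie? The transition state lies at 44% of the stretch of the path in which the bonds change. How high is the barrier at that saddle point? The calculation gives a barrier in electronic energy above the minimum at the reactant end of the path at B3LYP-D3(BJ)/def2-SVP in the gas phase that comes to 18.2 kcal/mol. Beside it stands a barrier in electronic energy above the minimum at the reactant end of the path at ωB97M-V/def2-TZVP//B3LYP-D3(BJ)/def2-SVP in the gas phase that comes to 22.3 kcal/mol.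

How far along are the two breaking bonds at the transition state? The two breaking bonds have made 55% of their change in bond order at the transition state, on average: by that measure (under 40% early, over 60% late) it is central; where it lies on the way, in per cent of the stretch, is another measure. The path runs in one stage.

Beyond the saddle point, the same four atoms remain the ones to watch: C8 and S9, C5 and O6. At 50% of the stretch of the path in which the bonds change the electronic energy at B3LYP-D3(BJ)/def2-SVP in the gas phase is 17.8 kcal/mol above the minimum at the reactant end of the path, with C8-S9 at 2.32 Å (bond order 0.35), C5-O6 at 2.03 Å (0.32).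

At 50% of that stretch the path is not yet at its end: the energy there lies 9.8 kcal/mol above the minimum at the product end of the path. The step as drawn has an 8.0 kcal/mol reaction energy in electronic energy between the minima at the two ends of the path at B3LYP-D3(BJ)/def2-SVP in the gas phase.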